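Four bonds form or break in `N[CH:5](N)[NH2:8].N=C=[C:4]=[NH:7]>>N[C:5](N)=[NH:8].N=C=[CH:4][NH2:7]`: C5-H5 breaks, N8-H8 breaks, C4-H5 forms and N7-H8 forms. As drawn, one molecule is a carbon atom carrying three amino groups and one hydrogen, the other a chain of two carbons capped at each end by an imino nitrogen; two hydrogens pass between them through a ring of six reacting atoms. In the computed path at either end of the path the molecules lie side by side in one complex.

Bond by bond, the Wiberg order (IAO basis, at B3LYP-D3(BJ)/def2-SVP) at the reactant end of the path, then at the transition state, then at the product end: C4-H5 0.00, 0.44, 0.92; N7-H8 0.01, 0.14, 0.82; C5-H5 0.91, 0.45, 0.00; N8-H8 0.91, 0.77, 0.09; C5-N8 1.01, 1.17, 1.66; C4-N7 1.96, 1.48, 1.08. C5-H5 is the bond from the triamino carbon to its only hydrogen, and N7-H8 joins the terminal imino nitrogen of the chain to the hydrogen that comes from an amino group; among the bonds that form or break the one furthest along at the transition state is C5-H5, which breaks, at 51% of its change in bond order; the one least far along is N7-H8, which forms, at 16%. A synchronicity of 1 would mean that the bonds that form or break (C4-H5, N7-H8, C5-H5 and N8-H8) have all gone through the same share of their change in bond order at the transition state; it is 0.67, and the bonds that only change their order are not counted in it. In the mode that belongs to the single imaginary frequency of 889i cm-1 at the transition state, C5-H5 has the largest share of the stretching of the four forming and breaking bonds: 52%.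

Again reactant end, transition state, product end of the path: the named atoms' IAO charges, at B3LYP-D3(BJ)/def2-SVP, in e: H5 0.10, 0.07, 0.16; C5 0.22, 0.31, 0.37; N8 -0.57, -0.50, -0.58; H8 0.24, 0.25, 0.26; N7 -0.36, -0.51, -0.52; C4 0.04, -0.06, -0.16. N7 is the end nitrogen of the cumulated chain, bonded to C4 and carrying one hydrogen of its own in the drawing, and on the way to the transition state N7 has become more negative by 0.15 e: the largest such shift among the named atoms. Reactant end of the path, transition state, product end: in that order, the sum of the Wiberg orders of the changing bonds that end at one atom: N7 (N7-H8 and C4-N7): 1.97, 1.62, 1.90, the transition state's the lowest of the three. For the transfer of both hydrogens from the triamino carbon and its amino nitrogen to the chain, the calculation gives a 24.5 kcal/mol barrier in electronic energy above the separated molecules at ωB97M-V/def2-TZVP//B3LYP-D3(BJ)/def2-SVP in the gas phase.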